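What has to happen to the bonds in `COc1ccc([C:9]2=[CH:7][C@@H:5](C)[C:1](=[O:4])[CH2:2]2)cc1>>COc1ccc([C:9](/[CH:7]=[CH:5]\C)=[CH2:2])cc1.[C-:1]#[O+:4]`, and how high is the barrier for it?

Start with the two bonds that have to break, C5-C1 and C2-C1. Both end at C1, the carbonyl carbon, and C1 leaves with O4 as carbon monoxide. No bond forms between atoms that were apart in the reactant. Every other change is a change of bond order between atoms that are already neighbours.

So read the reactant carefully. Walk around its five-membered ring: C1, C2, C9, C7, C5, and back to C1. C2 is a methylene group. C9 carries the para-methoxyphenyl group and is joined to C7 by the ring double bond. C7 bears one hydrogen. C5 bears one hydrogen and the methyl group, and it is a stereocentre.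

Now remove C1 and O4 from the drawing. The four carbons C2, C9, C7 and C5 remain as an open chain, and each end of that chain has lost a bond. The chain settles this by pairing its atoms differently. C9-C2 rises to a double bond, and C5-C7 rises to a double bond, while C7-C9 drops to a single bond. The product is a diene with the aryl group on C9 and the methyl group at the far end, on C5. C5 is now a double-bond carbon, so the stereocentre is gone, and the C5-C7 double bond is drawn with the methyl group and C9 on the same side. In the departing fragment, the C1-O4 double bond of the reactant rises to the triple bond of carbon monoxide. The aryl ring and its methoxy group keep all their bonds as drawn. One molecule enters this step and two leave it.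

Each number in a solvent rests on single points at the gas-phase geometries, in electronic energy at B3LYP-D3(BJ)/def2-SVP, and is set against the gas phase; the barrier is counted from the minimum at the reactant end of the path; up to 0.5 kcal/mol counts as about the same. For this loss of carbon monoxide the calculation finds a barrier of 58.1 kcal/mol in the gas phase. For acetonitrile, the conductor-like model raises the barrier by 2.2 kcal/mol; SMD raises it by 3.5 kcal/mol. For toluene, the conductor-like model raises the barrier by 1.2 kcal/mol; SMD raises it by 2.6 kcal/mol. In the conductor-like model the barrier comes out 1.0 kcal/mol higher in acetonitrile than in toluene. The charges are IAO charges. The labelled atoms are the five ring carbons C1, C2, C5, C7 and C9 and the carbonyl oxygen O4: C5-C1 and C2-C1 break, C5-C7, C9-C2 and C1-O4 gain bond order, and C7-C9 drops to a single bond. At the transition state the labelled atoms bear 0.42 e less charge, signs aside, than at the reactant end of the path. In every 100 steps computed alike whose labelled atoms bear over 0.10 e less charge, signs aside, at the transition state, acetonitrile in the conductor-like model lowers the barrier in 31, raises it in 31 and leaves it about the same in 38: this step belongs to the 31 with the higher barrier; in SMD acetonitrile raises this step's barrier.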